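`COC(=O)[C@:5](C)([CH2:1][CH:8]=[CH2:6])[CH:7]=[CH2:9]`

How does the boat barrier respond when the methoxycarbonyl group on C5 is exchanged for a phenyl ring?

Let us start with the structures as drawn, `[CH2:6]=[CH:8][CH2:1][C@:5](C)([CH:7]=[CH2:9])C(=O)OC` and `[CH2:6]=[CH:8][CH2:1][C@@:5](C)([CH:7]=[CH2:9])c1ccccc1`. C5 carries four groups: a methyl group, the group that varies, a vinyl arm through C7 and an allyl arm through C1. C1-C5 breaks and C6-C9 forms. C8-C1 rises to a double bond and C5-C7 rises to a double bond. C6-C8 drops to a single bond and C7-C9 drops to a single bond. In both members the reacting atoms form a ring of six atoms, in a boat. The group that varies thus sits directly on a reacting atom, the one that loses C1-C5.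

The forecaster reasoned that C5 would carry radical character at the transition state. A phenyl ring should spread that odd electron over its ring and conjugate with the emerging C5-C7 double bond. An ester group would stabilise such a centre more weakly. The forecaster expected the phenyl member to have the lower barrier, by a margin that would reflect this difference in stabilising power.

The level is ωB97M-V/def2-TZVP//B3LYP-D3(BJ)/def2-SVP in the gas phase and the energies are given in electronic energy, unless something else is named; a barrier is counted from the reactant at its lowest located minimum. The blind forecast that the phenyl member would have the lower barrier does not hold: the barrier in electronic energy above the reactant at its lowest located minimum at ωB97M-V/def2-TZVP//B3LYP-D3(BJ)/def2-SVP in the gas phase for the phenyl member, 45.0 kcal/mol, is higher than that for the methoxycarbonyl member, 43.6 kcal/mol. On the size of the gap, the blind forecast of 2.0 kcal/mol for the gap by which the phenyl member would lie below the other, both barriers taken in electronic energy above the reactant at its lowest located minimum at ωB97M-V/def2-TZVP//B3LYP-D3(BJ)/def2-SVP in the gas phase, came out 3.4 kcal/mol too large. Set member against member, the barrier in electronic energy above the reactant at its lowest located minimum at ωB97M-V/def2-TZVP//B3LYP-D3(BJ)/def2-SVP in the gas phase of the phenyl member lies 1.4 kcal/mol above that of the methoxycarbonyl member.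

Now we can look inside each transition state. By bond order is meant the Wiberg bond order in the IAO basis, by charge the IAO charge, at B3LYP-D3(BJ)/def2-SVP. The bond at the changed carbon is C1-C5, and its partner in this step is C6-C9. At the transition state of the methoxycarbonyl member, C6-C9 is less advanced than C1-C5. Likewise, at the transition state of the phenyl member, C6-C9 is less advanced than C1-C5. Turning to the carbon that carries the group, the charge on C5 at the transition state of the phenyl member, 0.03 e, is more positive than that at the transition state of the methoxycarbonyl member, -0.03 e. For the other measures of the reacting atoms and bonds, the two members are about the same in the mean share of their change in bond order that the two forming and breaking bonds have made, the charge on C6, the charge on C1, the charge on C9 and the synchronicity, all at the transition state. Along the path, the transition state is central in both members.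

At the end of the step, the reaction energy in electronic energy between the separate, relaxed molecules of the two sides at ωB97M-V/def2-TZVP//B3LYP-D3(BJ)/def2-SVP in the gas phase for the methoxycarbonyl member, -3.7 kcal/mol, and that for the phenyl member, -3.3 kcal/mol, are about the same. Finally, with the method that gave the geometries, the barrier in electronic energy above the reactant at its lowest located minimum at B3LYP-D3(BJ)/def2-SVP in the gas phase for the phenyl member, 35.2 kcal/mol, is higher than that for the methoxycarbonyl member, 33.9 kcal/mol.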